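How high is the barrier for this step, and how far does that number differ from one level of theory to another?

Let us start with the drawing, because a good deal can be read off it: `COC(=O)O[c:9]1nc[cH:8][n:5][n:7]1.Clc1cccc([C:6]#[CH:1])c1>>COC(=O)O[c:9]1nc[cH:8][c:6](-c2cccc(Cl)c2)[cH:1]1.[N:5]#[N:7]`. In the six-membered ring of `COC(=O)O[c:9]1nc[cH:8][n:5][n:7]1`, three of the ring atoms are nitrogen. C9 carries an oxygen that leads on to the carbonate group, and its ring neighbours are N7 and an unlabelled nitrogen. C8 carries a hydrogen, and its ring neighbours are N5 and an unlabelled carbon. N5 and N7 are bonded to each other. Now look at `[CH:1]#[C:6]c1cccc(Cl)c1`. Its alkyne has two different ends: C1 carries a hydrogen, and C6 carries the phenyl ring with its chlorine.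

Comparing the two sides of the arrow, C9-C1 forms and C8-C6 forms. C9-N7 breaks and N5-C8 breaks, and N5 and N7 leave as `N#N`. What remains is `COC(=O)O[c:9]1[cH:1][c:6](-c2cccc(Cl)c2)[cH:8]cn1`, in which C1 stands between C9 and C6 in the new ring.

The step drawn here, read from left to right, is a Diels-Alder reaction of a triazine or pyridazine with an alkyne in which dinitrogen leaves in the same kinetic step. From the saddle point the path followed at this level leads down to the aromatic ring and dinitrogen and passes the bicyclic adduct's geometry without stopping at a minimum.

The saddle point and the minima on both sides were optimised at B3LYP-D3(BJ)/def2-SVP. Each of the other two levels is a single point on those geometries. That leaves two open questions for you to keep in mind. What does moving to each of the other levels do to the barrier? And how high is the barrier at each level?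

To read the energies below, note that unless something else is named, an energy here is an electronic energy at B3LYP-D3(BJ)/def2-SVP in the gas phase and a barrier is counted from the separated molecules.

Take the other two levels one functional after the other. From B3LYP-D3(BJ)/def2-SVP to B3LYP/6-31G(d)//B3LYP-D3(BJ)/def2-SVP the barrier, counted from the separated molecules, rises by 8.3 kcal/mol; both barriers are in electronic energy in the gas phase. Turning to the second one, from B3LYP-D3(BJ)/def2-SVP to ωB97X-D/def2-TZVP//B3LYP-D3(BJ)/def2-SVP the barrier, counted from the separated molecules, rises by 7.0 kcal/mol; both barriers are in electronic energy in the gas phase.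

As for the heights themselves, with the saddle point and the minima on both sides kept as optimised at B3LYP-D3(BJ)/def2-SVP, the barrier in electronic energy above the separated molecules in the gas phase comes to 19.4 kcal/mol at B3LYP-D3(BJ)/def2-SVP, 27.7 kcal/mol at B3LYP/6-31G(d) and 26.4 kcal/mol at ωB97X-D/def2-TZVP.

Now the whole change from the left side of the arrow to the right. The calculation arrives at a -99.9 kcal/mol reaction energy between the separate, relaxed molecules of the two sides, in electronic energy at B3LYP-D3(BJ)/def2-SVP in the gas phase. Beside it stands a -96.3 kcal/mol reaction energy between the separate, relaxed molecules of the two sides, in electronic energy at B3LYP/6-31G(d)//B3LYP-D3(BJ)/def2-SVP in the gas phase. Next comes a -101.2 kcal/mol reaction energy between the separate, relaxed molecules of the two sides, in electronic energy at ωB97X-D/def2-TZVP//B3LYP-D3(BJ)/def2-SVP in the gas phase.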